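The forecaster could see the drawing of the ring and of the open chain, the bond that breaks, the level and the medium, and what was asked; it could see no number from the calculation. The step as drawn is `COC[C:2]1=[CH:9][CH2:4][S:8][CH:5]=[CH:1]1>>COC/[C:2]([CH:9]=[CH2:4])=[CH:1]/[CH:5]=[S:8]`. The step drawn here, read from left to right, is a six-electron ring opening of a 2H-thiopyran, in which the bond from sulfur to the saturated ring carbon breaks, to an open-chain thiocarbonyl compound with a cis middle double bond.

Walk round the ring of the reactant by its labels: C2, C9, C4, S8, C5, C1 and back to C2, six atoms in all. C2 carries the methoxymethyl group. C2-C9 and C1-C5 are drawn double, and C4 is the saturated ring carbon beside sulfur. S8-C4 breaks. C9-C2 and C1-C5 drop to single bonds, while S8-C5, C4-C9 and C2-C1 rise to double bonds. The drawn product has its chain running from C4 through C9, C2, C1 and C5 to S8, with a vinyl end and a thiocarbonyl end. The methoxymethyl group rides along on C2, which becomes the branching point between the vinyl end and the middle double bond.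

The forecaster reasoned that a thiocarbonyl double bond is weak, so the closed ring should be the more stable partner. A step that climbs away from that ring should have a transition state that looks like the open product, and the forecaster judged it late. The forecaster pictured S8-C4 as already long at that point. It assumed that the methoxymethyl group on C2 would leave the barrier close to that of the parent ring. It argued that the reaction would have to climb toward the open thiocarbonyl form before cyclic delocalization could compensate. The forecaster concluded with a single estimate for that barrier.

Now to the calculation, and to the geometry before any energy. The structure at the top of the path has a single imaginary frequency of 225i cm-1, and the path runs in one stage. How far has the breaking bond stretched by then? The ring enters the path with S8-C4 at 1.84 Å at the reactant end of the path, and then comes S8-C4 at 2.62 Å at the transition state. The forecast of 2.55 Å for S8-C4 turned out 0.07 Å too short, which counts as a hit.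

How far have the other bonds come? For this question, by bond order is meant the Wiberg bond order in the IAO basis, by charge the IAO charge, at B3LYP-D3(BJ)/def2-SVP. The breaking bond stands at a bond order of 0.30 for S8-C4 at the transition state. The thiocarbonyl end shows a bond order of 1.60 for S8-C5, and the vinyl end shows a bond order of 1.59 for C4-C9. Toward the middle of the chain the same structure carries a bond order of 1.44 for C2-C1, a bond order of 1.28 for C9-C2 and a bond order of 1.34 for C1-C5. S8-C4 has made 75% of its change in bond order. The blind forecast that the transition state would be late holds: the transition state is late.

What happens to the charges at the two ends of the breaking bond? Sulfur carries 0.18 e on S8 at the reactant end of the path, and then -0.03 e on S8 at the transition state. The saturated carbon carries -0.32 e on C4 at the reactant end of the path, and then -0.21 e on C4 at the transition state.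

Energies come next. For these, the setting, unless another is named: electronic energy, ωB97M-V/def2-TZVP//B3LYP-D3(BJ)/def2-SVP, the gas phase, with a barrier measured from the reactant at its lowest located minimum. The ring opening carries a 20.1 kcal/mol reaction energy between the reactant and the product, each at its lowest located minimum, in electronic energy at ωB97M-V/def2-TZVP//B3LYP-D3(BJ)/def2-SVP in the gas phase.

What does a solvent do to the climb? At B3LYP-D3(BJ)/def2-SVP, in electronic energy, the SMD (solvation model based on density) continuum model of acetonitrile in place of the gas phase moves the barrier, counted from the reactant at its lowest located minimum, by 0.3 kcal/mol: the two values count as about the same. At B3LYP-D3(BJ)/def2-SVP, in electronic energy, the SMD (solvation model based on density) continuum model of toluene in place of the gas phase moves the barrier, counted from the reactant at its lowest located minimum, by 0.2 kcal/mol: the two values count as about the same.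

The height itself is the remaining question, and the choice of method comes into it. Keeping the structures of the saddle point and of the minima on both sides as B3LYP-D3(BJ)/def2-SVP gave them, the barrier in electronic energy above the reactant at its lowest located minimum in the gas phase is 24.2 kcal/mol at B3LYP-D3(BJ)/def2-SVP, 23.6 kcal/mol at B3LYP/6-31G(d), 23.8 kcal/mol at B3LYP-D3(BJ)/6-31G(d), 31.3 kcal/mol at ωB97X-D/def2-TZVP and 32.2 kcal/mol at ωB97M-V/def2-TZVP. The blind forecast of 37.0 kcal/mol for the barrier in electronic energy above the reactant at its lowest located minimum at ωB97M-V/def2-TZVP//B3LYP-D3(BJ)/def2-SVP in the gas phase turned out 4.8 kcal/mol too high.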